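Bonds to sort out in `COC(=O)[N:1]=[N+:3]=[N-:2].O=C[CH:4]=[CH2:7]>>COC(=O)[N:1]1[N:3]=[N:2][C@@H:4](C=O)[CH2:7]1`: N1-C7 and N2-C4 are the two that form, each joining an azide nitrogen to an alkene carbon, and the reaction as drawn breaks no bond outright. The azide is a chain of three nitrogens, running N1, N3, N2, with N3 drawn positive and N2 drawn negative. N1 is the nitrogen carrying the methoxycarbonyl group, bonded directly to that group's carbonyl carbon. The other molecule is acrolein, a three-carbon aldehyde, with its double bond between C4 and C7. C7 is the methylene end, with two hydrogens on it. C4 carries one hydrogen and the formyl group, whose carbonyl carbon is attached directly to it. N1-N3 drops to a single bond. C7-C4 drops to a single bond as well. New in the product is a neutral five-membered ring made of N1, N3, N2, C4 and C7, with a double bond between N3 and N2. C4, now bonded to N2, is a stereocentre.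

Of this reaction's class 33 reactions are computed by us and summarised on a card (the numbers of one class's reactions, counted together); each is, as drawn, a 1,3-dipolar cycloaddition of an azide to an alkene; without exception they pair an azide with a monosubstituted alkene; for each the path counted is the one that bonds the substituted carbon of the alkene to the terminal nitrogen of the azide. A barrier counts from the separated molecules; all energies are electronic, at ωB97M-V/def2-TZVP//B3LYP-D3(BJ)/def2-SVP in the gas phase. The card's median barrier is 18.4 kcal/mol, and eight of ten of its barriers lie between 16.0 kcal/mol and 23.8 kcal/mol. Tried on its own members, each left out in turn, the median of the others misses the calculated barrier by 2.7 kcal/mol on the mean; 45% of these estimates lie within two kcal/mol. The other members' median gives this reaction 18.4 kcal/mol. Calculated, this reaction's barrier is 18.6 kcal/mol. This reaction's barrier falls inside the span of eight of ten of the card's barriers. The estimate came out 0.2 kcal/mol too low, a miss smaller than the card's mean error of 2.7 kcal/mol. At the saddle point, in eight of ten of the card's reactions N1-C7 measures between 2.03 Å and 2.17 Å; the card's estimate is 2.11 Å, the calculated length 2.04 Å; in eight of ten of the card's reactions N2-C4 measures between 2.13 Å and 2.25 Å; the card's estimate is 2.19 Å, the calculated length 2.30 Å. Which of the two forming bonds is the longer, the estimate has right: N2-C4.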